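`C[C:2]1(C)[C:7](=O)[O:8][C@@H:4]1C1CC1`

Two methyl groups sit on C2, and a hydrogen and a cyclopropyl group sit on C4, in the reaction `C[C:2]1(C)[C:7](=O)[O:8][C@@H:4]1C1CC1>>C[C:2](C)=[C:7]=O.C1CC1[CH:4]=[O:8]`.

As drawn, from left to right, this step is a [2+2] cycloreversion of a beta-lactone to a ketene and a carbonyl compound.

What does the reactant hold? The molecule `C[C:2]1(C)[C:7](=O)[O:8][C@@H:4]1C1CC1` has a four-membered ring made of C2, C7, O8 and C4. C7 is the carbonyl carbon of that ring: it bears a doubly bonded oxygen outside the ring and has single bonds to C2 and O8. O8 is the ring oxygen, with single bonds to C7 and C4. The four bonds of C2 go to the two methyl groups, to C7 and to C4. The four bonds of C4 go to its hydrogen, to one carbon of the cyclopropyl group, to C2 and to O8, and C4 is drawn as a stereocentre. The cyclopropyl group has a three-membered ring of its own, and none of its carbons bears a label.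

Which bonds are lost? Two bonds of the four-membered ring break, and they lie opposite each other in it. C2-C4 breaks. O8-C7 breaks. The two remaining ring bonds, C2-C7 and C4-O8, link the atoms that leave as a pair. No bond forms between atoms that were apart in the reactant.

What stands on the right? The ring has opened into two molecules. In the ketene `C[C:2](C)=[C:7]=O`, C2-C7 rises to a double bond, and C7 now bears two double bonds, one to C2 and one to its oxygen. In the carbonyl compound `[O:8]=[CH:4]C1CC1`, C4-O8 rises to a double bond, and C4 is no longer a stereocentre: it bears its hydrogen, the intact cyclopropyl group and O8.

In this class one molecule passes through the saddle point; level, geometries and harmonic frequencies: B3LYP-D3(BJ)/def2-SVP; an ideal gas, 298.15 K, 1 atm; barriers count from the reactant at its lowest located minimum. Added here are the changes in zero-point energy and thermal enthalpy and the entropy term, which is minus the temperature times the change in entropy. 53.0 kcal/mol in electronic energy, 48.8 kcal/mol in free energy: a correction of -4.2 kcal/mol. The entropy term alone comes to -1.5 kcal/mol: a single molecule keeps its translation and nearly all its rotation on the way to the saddle point.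

Four in five of 166 counted reactions of the class show a correction from -4.2 kcal/mol to -2.7 kcal/mol, median -3.4 kcal/mol; here it lies at the lower end of that range. Among these reactions a correction of -3.4 kcal/mol brought the electronic barrier to the one in free energy, within a margin of 0.8 kcal/mol, in at least four cases in five. Here: 49.6 kcal/mol with the median correction, 48.8 kcal/mol by the calculation: 0.8 kcal/mol apart, inside the margin.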